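In `c1cc([C@@H:3]2[C@@H:9]3[CH:7]=[CH:11][C@@H:4]([CH:8]=[CH:2]3)[CH2:1]2)co1>>[cH:11]1[cH:7][cH:9][cH:2][cH:8][cH:4]1.c1cc([CH:3]=[CH2:1])co1`, C9-C3 and C4-C1 break, while C1-C3, C9-C7, C9-C2, C11-C4 and C4-C8 gain double-bond character, and C7-C11 and C8-C2 lose part of theirs.

As drawn, from left to right, this step is a retro-Diels-Alder loss of an alkene from a bicyclooctadiene to an arene.

Note to self: get the skeleton straight from the labels. The reactant is a bicyclic hydrocarbon with one furan ring hanging off it. C9 and C4 are the bridgeheads, each bearing one hydrogen, and three bridges of two carbons span them. One bridge is C7 and C11, joined by a double bond, with C7 on C9 and C11 on C4. The second is C2 and C8, also joined by a double bond, with C2 on C9 and C8 on C4. The third is the saturated one: C3 sits on C9, C1 sits on C4, and C3 and C1 are joined by a single bond. Any two bridges plus the bridgeheads make a six-membered ring.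

Now the substituents. The four alkene carbons C7, C11, C2 and C8 bear one hydrogen each. C1 is a plain methylene. C3 bears one hydrogen and the furan ring, attached through a beta carbon of the furan, so the saturated bridge has two different ends. The furan ring carries no bond on the list of changes, and the step joins no two atoms that were apart in the reactant.

What is new on the right: the carbons C9, C7, C11, C4, C8 and C2 now make up a benzene ring, each bearing one hydrogen, and the old saturated bridge has left as a vinyl group on the furan, with C3 bearing the furan ring and one hydrogen and C1 a methylene end. The stereocentres drawn at C3, C9 and C4 are gone.

Counted from the reactant at its lowest located minimum; in this class one molecule passes through the saddle point; all at B3LYP-D3(BJ)/def2-SVP, geometries and harmonic frequencies too, as an ideal gas at 298.15 K and 1 atm.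

The Gibbs free energy of activation is the electronic barrier plus the changes in zero-point energy and thermal enthalpy, plus the entropy term, which is minus the temperature times the change in entropy.

A correction of -3.1 kcal/mol leads from 25.0 kcal/mol in electronic energy to 21.9 kcal/mol in free energy.

One molecule keeps its translation and nearly all its rotation: the entropy term alone comes to -0.8 kcal/mol.

In the 113 reactions counted for this class the median correction is -3.0 kcal/mol, four in five from -3.4 kcal/mol to -2.7 kcal/mol; here it lies inside that range.

Taking 3.0 kcal/mol off the electronic barrier of each of these reactions gave the one in free energy to within 0.4 kcal/mol in at least four cases in five: the margin to keep.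

For this reaction the median correction gives 22.0 kcal/mol, the computed barrier 21.9 kcal/mol: a gap of 0.1 kcal/mol, inside the margin. This step's electronic barrier is better taken from ωB97M-V/def2-TZVP, which on the same geometries gives 33.0 kcal/mol.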